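`Clc1ccccc1[C:2]#[N+:3][O-:5].C[C:1]#[C:9]Br>>C[c:1]1[c:2](-c2ccccc2Cl)[n:3][o:5][c:9]1Br`

`CC(C)[C:2]#[N+:3][O-:5].C[C:1]#[C:9]Br>>CC(C)[c:2]1[n:3][o:5][c:9](Br)[c:1]1C`

The pair shown is made of two reactions of a single class: each time, from left to right as drawn, a 1,3-dipolar cycloaddition of a nitrile oxide to an alkyne.

One thing differs between the two: the group on C2, a 2-chlorophenyl ring in the 2-chlorophenyl member and an isopropyl group in the isopropyl member. Left-hand side, in both members: two separate molecules. One is the nitrile oxide, a chain C2-N3-O5 with a triple bond C2-N3, formal plus on N3, formal minus on O5. The other is the alkyne, a triple bond C1-C9 with a methyl group on C1 and bromine on C9. Right-hand side: one molecule, a five-membered ring running C1, C2, N3, O5, C9 and back to C1, with no formal charges. Two new bonds close it: C2-C1 forms and O5-C9 forms. Nothing between the labelled atoms is gone outright, but C2-N3 and C1-C9, triple on the left, are each drawn double in the ring. The changed group sits directly on C2 on both sides, so it stands on an atom whose bonds change: the nitrile oxide carbon on the left, the ring carbon between N3 and C1 on the right. The chlorine of the 2-chlorophenyl member is further off, on the ring position next to the carbon attached to C2.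

Neither kind of energy has structures of its own: structures and harmonic frequencies are those of B3LYP-D3(BJ)/def2-SVP; the four reaction energies are computed at B3LYP-D3(BJ)/def2-SVP for the gas phase; a reaction energy is, for both members, the difference between the separate, relaxed molecules of the two sides, left-hand side subtracted from right-hand side; which member has the lower, that is the more negative, reaction energy is said only for differences above 1.0 kcal/mol; the zero-point-corrected energy of a molecule is its electronic energy together with what its harmonic vibrations hold at absolute zero.

In electronic energy the 2-chlorophenyl member shows a reaction energy of -79.7 kcal/mol, the isopropyl member one of -81.5 kcal/mol; the difference comes to 1.8 kcal/mol, and the lower value belongs to the isopropyl member.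

In the zero-point-corrected energy, -75.8 kcal/mol is computed as the reaction energy of the 2-chlorophenyl member, -77.4 kcal/mol as that of the isopropyl member, so that the isopropyl member lies 1.6 kcal/mol lower.

The difference, the isopropyl member's reaction energy less the 2-chlorophenyl member's, is itself a reaction energy: that of a formal exchange, the isopropyl member's reaction run forwards and the 2-chlorophenyl member's run backwards.

On going from electronic energy to the zero-point-corrected energy the reaction energy of the 2-chlorophenyl member shifts by +3.9 kcal/mol, the one of the isopropyl member by +4.1 kcal/mol; that takes the difference from -1.8 kcal/mol to -1.6 kcal/mol: a change of 0.2 kcal/mol.

For 245 counted pairs from 172 reactions of the class, the median shift of a reaction energy is 4.8 kcal/mol in size, the median change of a difference 0.2 kcal/mol; eight in ten differences change by 0.4 kcal/mol or less; ranking is possible in electronic energy for 156 pairs: in the zero-point-corrected energy the ranking comes out the same in 152, opposite in none, too close to call in 4; this pair is one of the pairs counted for the class.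

On a further pair from this class, take the difference in the zero-point-corrected energy to be its value in electronic energy: within 0.4 kcal/mol of that value eight times out of ten; the lower member stays the lower in 152 of 156 pairs that can be ranked; single reaction energies are shifted at least twice as much, 4.8 kcal/mol against 0.2 kcal/mol in the median; whether the harmonic treatment is right in itself, these counts do not say.

The rule, applied to this pair, misses by 0.2 kcal/mol, within the 0.4 kcal/mol allowed; in electronic energy as in the zero-point-corrected energy, the lower reaction energy belongs to the isopropyl member.

How often such an estimate holds was counted on some computed cases of the class; for further cases it may hold less often.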